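`CC(=O)[C:1]1=[C:4](Cl)[C@H:7]2CC[C@@H:6]1[C:3]2=[O:8]`

C7-C3 and C6-C3 are the two bonds that break in `CC(=O)[C:1]1=[C:4](Cl)[C@H:7]2CC[C@@H:6]1[C:3]2=[O:8]>>CC(=O)[C:1]1=[CH:6]CC[CH:7]=[C:4]1Cl.[C-:3]#[O+:8]`, and no pair of atoms that stands apart on the left is joined on the right. Both of these bonds end at one atom, C3, the carbonyl carbon. The step drawn here, read from left to right, is a cheletropic loss of carbon monoxide from a cyclic ketone to a diene.

What is the ketone? In `CC(=O)[C:1]1=[C:4](Cl)[C@H:7]2CC[C@@H:6]1[C:3]2=[O:8]`, C3 carries O8 as its carbonyl oxygen and is bonded to two further atoms, C6 and C7. These two are the bridgehead carbons of a bicyclic skeleton, and each bears one hydrogen. Three bridges run between them: C3 alone, two methylene carbons, and the pair C1 and C4, which are joined by a double bond. Leave out C3 and a six-membered ring remains, running through C1, C4, C7, the two methylene carbons and C6.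

What leaves and what stays? Once C7-C3 and C6-C3 are broken, C3 and O8 depart as `[C-:3]#[O+:8]`, and C3-O8 rises to a triple bond. The six-membered ring stays with all its atoms and becomes the diene `CC(=O)C1=CCCC=C1Cl`.

What happens inside that ring? C7-C4 rises to a double bond. C1-C6 rises to a double bond. C4-C1 drops to a single bond. The four carbons C6, C1, C4 and C7 now form the chain of the diene, with C1 and C4 as its inner carbons and C6 and C7 as its ends. The two methylene carbons link C6 and C7 on the other side of the ring, and no bond of theirs stands among those that change.

What do the reacting atoms carry? C1 bears an acetyl group, and C4 bears a chlorine atom. C6 and C7 each keep their one hydrogen and their methylene neighbour. C3 carries nothing beyond O8. The acetyl group therefore stands next to C6, and the chlorine atom stands next to C7. As drawn, the two bonds that break have different surroundings: C6-C3 starts from the carbon beside the acetyl-bearing C1, and C7-C3 starts from the carbon beside the chlorine-bearing C4.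

At B3LYP-D3(BJ)/def2-SVP in the gas phase: electronic energies, counted from the minimum at the reactant end of the path; a bond's progress is the share made of its change in Wiberg bond order between the path's two ends. The barrier comes to 35.9 kcal/mol, the reaction energy to +11.2 kcal/mol. At the saddle point C7-C3 measures 2.25 Å (bond order 0.30) and C6-C3 measures 2.02 Å (bond order 0.43). There the two breaking bonds have come 60% of their way on the mean; in its class, 333 steps computed alike, the median is 58% and eight of ten lie between 56% and 60%: this step lies at the upper edge of that span, within a point of its end. Of these steps the half with a reaction energy of +28.4 kcal/mol or under has its saddle points at a median of 57%, the other half at 58%: within a point of each other: in this class the two halves do not part; this step is of the less uphill half. Three classes, computed alike and ordered by their median reaction energies, each with that median and, behind it, the median of how far the bonds have come at its saddle points: 410 steps of the kind a 1,3-dipolar cycloaddition of a nitrile sulfide to an alkene: -33.6 kcal/mol, 27%; 209 steps of the kind a four-electron ring opening of a 2H-oxete: -27.6 kcal/mol, 48%; this step's own class, 333 steps: +28.4 kcal/mol, 58%. Within 2 points of the median of this step's class: there lie eight of ten or more of its steps, and so much a next step of the class has to allow for. At the more reliable ωB97M-V/def2-TZVP the median reaction energy for the 1,3-dipolar cycloaddition of a nitrile sulfide to an alkene would be about -44 kcal/mol in place of -33.6 kcal/mol.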